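In `CC(=O)N[CH2:4][CH2:1][S@@:5](C)=[O:2]`, C4 bears the acetamido nitrogen and H4, and the neighbouring C1 bears S5, which carries a methyl group and O2. The whole step is drawn as `CC(=O)N[CH2:4][CH2:1][S@@:5](C)=[O:2]>>CC(=O)N[CH:4]=[CH2:1].C[S:5][OH:2]`. The step drawn here, read from left to right, is a sulfoxide syn elimination. In the drawing H4-O2 forms, H4-C4 breaks, C1-S5 breaks, S5-O2 drops to a single bond, and C4-C1 rises to a double bond. The acetamido nitrogen stays on C4 in `[CH2:1]=[CH:4]NC(C)=O`, and H4 ends up on O2 in `CSO`.

From these structures the forecaster reasoned that all of this would happen in one concerted cyclic transition state. It reasoned that the barrier would be set mainly by the intrinsic cost of a cyclic hydrogen shift between carbon and oxygen. The forecaster reasoned that partial cleavage of the fairly weak carbon-sulfur bond would keep the barrier beneath that of a simple carbon-hydrogen shift. Conjugation of the nitrogen lone pair with the developing double bond should lower it further. For the reaction energy, the forecaster judged that the bonds lost and the bonds gained would come close to balancing in electronic terms. The same conjugation should offset part of the cost and leave the electronic energy change uphill.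

How high is the saddle point? For all that comes next, the level is ωB97M-V/def2-TZVP//B3LYP-D3(BJ)/def2-SVP in the gas phase and the energies are given in electronic energy, unless something else is named; a barrier is counted from the reactant at its lowest located minimum. The calculation gives a barrier in electronic energy above the reactant at its lowest located minimum at ωB97M-V/def2-TZVP//B3LYP-D3(BJ)/def2-SVP in the gas phase that comes to 39.9 kcal/mol. The blind forecast of 30.0 kcal/mol for the barrier in electronic energy above the reactant at its lowest located minimum at ωB97M-V/def2-TZVP//B3LYP-D3(BJ)/def2-SVP in the gas phase lies 9.9 kcal/mol under the calculated value.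

That figure is one of several correct answers for the same saddle point. The first correction brings a barrier in electronic energy with zero-point energy above the reactant at its lowest located minimum at ωB97M-V/def2-TZVP//B3LYP-D3(BJ)/def2-SVP in the gas phase that comes to 35.9 kcal/mol. The enthalpy of activation is the difference in enthalpy between the transition state and the reactant, which is the electronic energy plus the zero-point energy, the thermal terms and the pressure-volume term. For this step the computed value is a barrier in enthalpy above the reactant at its lowest located minimum at ωB97M-V/def2-TZVP//B3LYP-D3(BJ)/def2-SVP in the gas phase that comes to 35.7 kcal/mol. Free energy comes next, as a barrier in free energy (harmonic, 1 atm) above the reactant at its lowest located minimum at ωB97M-V/def2-TZVP//B3LYP-D3(BJ)/def2-SVP in the gas phase that comes to 36.8 kcal/mol. The other standard state gives a barrier in free energy (harmonic, 1 M) above the reactant at its lowest located minimum at ωB97M-V/def2-TZVP//B3LYP-D3(BJ)/def2-SVP in the gas phase that comes to 36.8 kcal/mol. The treatment of the low modes then gives a barrier in free energy (low modes after Grimme, 1 atm) above the reactant at its lowest located minimum at ωB97M-V/def2-TZVP//B3LYP-D3(BJ)/def2-SVP in the gas phase that comes to 36.3 kcal/mol. Its counterpart for the other standard state is a barrier in free energy (low modes after Grimme, 1 M) above the reactant at its lowest located minimum at ωB97M-V/def2-TZVP//B3LYP-D3(BJ)/def2-SVP in the gas phase that comes to 36.3 kcal/mol.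

The zero of the count is a choice as well. Taking the end of the path itself as the starting point, the calculation has a barrier in electronic energy above the minimum at the reactant end of the path at ωB97M-V/def2-TZVP//B3LYP-D3(BJ)/def2-SVP in the gas phase that comes to 36.2 kcal/mol.

Where does the step lead? The path ends on an 8.9 kcal/mol reaction energy in electronic energy between the minima at the two ends of the path at ωB97M-V/def2-TZVP//B3LYP-D3(BJ)/def2-SVP in the gas phase. It also carries a -0.5 kcal/mol reaction energy in electronic energy between the minima at the two ends of the path at B3LYP-D3(BJ)/def2-SVP in the gas phase. The step has a 17.7 kcal/mol reaction energy in electronic energy between the separate, relaxed molecules of the two sides at ωB97M-V/def2-TZVP//B3LYP-D3(BJ)/def2-SVP in the gas phase. The blind forecast of 6.0 kcal/mol for the reaction energy in electronic energy between the separate, relaxed molecules of the two sides at ωB97M-V/def2-TZVP//B3LYP-D3(BJ)/def2-SVP in the gas phase lies 11.7 kcal/mol under the calculated value.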